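Question: how does the ring expansion `C[C@:2]1(C[C:3]#[CH:6])[NH:7][CH2:5]1>>C[C+:2]1C[C-:3]=[CH:6][CH2:5][NH:7]1` run along its path, where does its transition state lie, and how high is its barrier?

Begin with the structures as drawn. The reactant `[CH:6]#[C:3]C[C@:2]1(C)[CH2:5][NH:7]1` holds a ring of three atoms, made of C2, N7 and C5. C2 is the quaternary carbon: it bears a methyl group and a methylene group that leads on to the alkyne carbon C3. C3 is joined by a triple bond to C6, which carries one hydrogen. C5 is the methylene group of the small ring, and N7 carries one hydrogen. In the product `C[C+:2]1C[C-:3]=[CH:6][CH2:5][NH:7]1` a ring of six atoms is drawn, with a formal positive charge on C2, next to N7, and a formal negative charge on C3. To get there, C2-C5 breaks and C6-C5 forms. The triple bond C3-C6 drops to a double bond.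

What would one expect from these structures alone? The forecaster reasoned that the opening of the small ring would be the easier part, since the positive centre at C2 should be supported by the lone pair of the neighbouring nitrogen and by the methyl group. The forecaster judged the closing of the new carbon-carbon bond to be the costlier part, because C3 would have to take up a negative charge with nothing to support it. It reasoned that a single transition state would be passed with the ring bond opened, and that the new bond would close only on the descent. The path was therefore expected to run in two stages, with C2-C5 changing before C6-C5. The forecaster thought that a product with separated charges should lie high in energy, so the transition state should be late. The forecaster argued that a heterolytic cleavage between two carbons would be expensive, and it guessed a value for the barrier from that.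

Now the path itself, from the reactant end onward. Two conventions come in here: the level is B3LYP-D3(BJ)/def2-SVP in the gas phase and the energies are given in electronic energy, unless something else is named; a barrier is counted from the minimum at the reactant end of the path. Also, the bond orders are of Wiberg's kind, in the IAO basis.

The place to look on the climb is the pair of carbon-carbon distances at C5. 27% into the stretch of the path in which the bonds change, the electronic energy at B3LYP-D3(BJ)/def2-SVP in the gas phase stands at 66.5 kcal/mol above the minimum at the reactant end of the path; C6-C5 is 2.12 Å long (bond order 0.16), C2-C5 is 1.64 Å long (0.81).

The next question is where the top of the path lies. In the calculation, the transition state comes at 67% of the stretch of the path in which the bonds change. Regarding its position, the blind forecast that the transition state would be late holds: judged by how far the bond changes have come, the transition state is late.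

How do the two bonds at C5 stand to each other there? The computed bond orders say that at the transition state, C2-C5 and C6-C5 are about equally far along. For the midpoints of the two changes, C2-C5 reaches half of its change at 59% of the stretch of the path in which the bonds change, and C6-C5 reaches half of its change at 60% of that stretch. On the sequence: the blind forecast that C2-C5 would change before C6-C5 along the path does not hold: along the path C2-C5 and C6-C5 change together. The forecast that the path would run in two stages does not hold: the path runs in one stage.

Beyond the top, the same two distances at C5 are again what to look at, now close to the product end of the stretch. 93% into the stretch of the path in which the bonds change, the electronic energy at B3LYP-D3(BJ)/def2-SVP in the gas phase stands at 74.5 kcal/mol above the minimum at the reactant end of the path; C6-C5 is 1.70 Å long (bond order 0.86), C2-C5 is 1.99 Å long (0.13).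

What remains is the height of the top. The path has a barrier in electronic energy above the minimum at the reactant end of the path at B3LYP-D3(BJ)/def2-SVP in the gas phase that comes to 84.1 kcal/mol. A single-point energy on the same geometries yields a barrier in electronic energy above the minimum at the reactant end of the path at ωB97M-V/def2-TZVP//B3LYP-D3(BJ)/def2-SVP in the gas phase that comes to 83.7 kcal/mol. As to the height, the blind forecast of 45.0 kcal/mol for the barrier in electronic energy above the minimum at the reactant end of the path at B3LYP-D3(BJ)/def2-SVP in the gas phase was 39.1 kcal/mol too low.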